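`c1csc([C:2]#[N+:8][O-:5])c1.CS[CH:3]=[CH2:6]`

The bonds to be made are C2-C6 and O5-C3, in `c1csc([C:2]#[N+:8][O-:5])c1.CS[CH:3]=[CH2:6]>>CS[C@@H:3]1[O:5][N:8]=[C:2](c2cccs2)[CH2:6]1`. Carbon C2 of the nitrile oxide bonds to the methylene end C6 of the alkene, and oxygen O5 bonds to C3, the alkene carbon that bears the sulfur. C6-C3 drops to a single bond. C2-N8 is drawn triple on the left and double on the right. The thiophene ring stays on C2 and the methylthio group stays on C3. The new ring holds five atoms: C3, O5, N8, C2 and C6. The formal charges on N8 and O5 are gone in the product, which is drawn neutral.

The step drawn here, read from left to right, is a 1,3-dipolar cycloaddition of a nitrile oxide to an alkene.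

How high is the barrier of this step? That question is open in several ways. Which kind of energy is quoted: the bare electronic energy, or one with thermal terms? Which standard state applies? How far does the number move when the same geometries go to another level? How far does it move in a continuum medium? A starting convention comes before any number. What follows is electronic energy at ωB97M-V/def2-TZVP on geometries from B3LYP-D3(BJ)/def2-SVP in the gas phase, with each barrier counted from the separated molecules, wherever nothing else is named. The saddle point of the step then carries a 10.9 kcal/mol barrier above the separated molecules, in electronic energy at ωB97M-V/def2-TZVP//B3LYP-D3(BJ)/def2-SVP in the gas phase.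

The kinds of energy can be taken one at a time. With the zero-point term, the step has an 11.7 kcal/mol barrier above the separated molecules, in electronic energy with zero-point energy at ωB97M-V/def2-TZVP//B3LYP-D3(BJ)/def2-SVP in the gas phase. Going from electronic energy to electronic energy with zero-point energy at B3LYP-D3(BJ)/def2-SVP in the gas phase moves the barrier, counted from the separated molecules, by 0.8 kcal/mol: the two values count as about the same. The enthalpy of activation is the difference in enthalpy between the saddle point and the separated molecules. For this quantity the step has an 11.3 kcal/mol barrier above the separated molecules, in enthalpy at ωB97M-V/def2-TZVP//B3LYP-D3(BJ)/def2-SVP in the gas phase. Going from electronic energy to enthalpy at B3LYP-D3(BJ)/def2-SVP in the gas phase moves the barrier, counted from the separated molecules, by 0.4 kcal/mol: the two values count as about the same.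

Free energy comes next, and in the harmonic treatment the step has a 24.0 kcal/mol barrier above the separated molecules, in free energy (harmonic, 1 atm) at ωB97M-V/def2-TZVP//B3LYP-D3(BJ)/def2-SVP in the gas phase. Going from electronic energy to free energy (harmonic, 1 atm) at B3LYP-D3(BJ)/def2-SVP in the gas phase raises the barrier, counted from the separated molecules, by 13.1 kcal/mol. With the low modes treated after Grimme, the figure becomes a 24.9 kcal/mol barrier above the separated molecules, in free energy (low modes after Grimme, 1 atm) at ωB97M-V/def2-TZVP//B3LYP-D3(BJ)/def2-SVP in the gas phase. Going from electronic energy to free energy (low modes after Grimme, 1 atm) at B3LYP-D3(BJ)/def2-SVP in the gas phase raises the barrier, counted from the separated molecules, by 14.0 kcal/mol. The standard state is the remaining switch. The harmonic figure then becomes a 22.1 kcal/mol barrier above the separated molecules, in free energy (harmonic, 1 M) at ωB97M-V/def2-TZVP//B3LYP-D3(BJ)/def2-SVP in the gas phase. The figure with the Grimme treatment becomes a 23.0 kcal/mol barrier above the separated molecules, in free energy (low modes after Grimme, 1 M) at ωB97M-V/def2-TZVP//B3LYP-D3(BJ)/def2-SVP in the gas phase.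

The level of theory is the next variable, with the energy again bare. One set of structures, the saddle point and the minima on both sides as optimised at B3LYP-D3(BJ)/def2-SVP, gives a barrier in electronic energy above the separated molecules in the gas phase of 5.8 kcal/mol at B3LYP-D3(BJ)/def2-SVP, 10.8 kcal/mol at M06-2X/6-311+G(d,p), 8.0 kcal/mol at PBE0-D3(BJ)/def2-TZVP, 10.9 kcal/mol at ωB97X-D/6-311+G(d,p) and 10.9 kcal/mol at ωB97M-V/def2-TZVP. Against the level of the geometries themselves, from B3LYP-D3(BJ)/def2-SVP to M06-2X/6-311+G(d,p)//B3LYP-D3(BJ)/def2-SVP the barrier, counted from the separated molecules, rises by 5.0 kcal/mol; both barriers are in electronic energy in the gas phase. In the same comparison, from B3LYP-D3(BJ)/def2-SVP to PBE0-D3(BJ)/def2-TZVP//B3LYP-D3(BJ)/def2-SVP the barrier, counted from the separated molecules, rises by 2.2 kcal/mol; both barriers are in electronic energy in the gas phase. The remaining entry reads alike in form: from B3LYP-D3(BJ)/def2-SVP to ωB97X-D/6-311+G(d,p)//B3LYP-D3(BJ)/def2-SVP the barrier, counted from the separated molecules, rises by 5.1 kcal/mol; both barriers are in electronic energy in the gas phase.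

What does a continuum medium do to the number? The barrier, counted from the separated molecules, rises by 1.7 kcal/mol on the way from the gas phase into a conductor-like polarizable continuum model of acetonitrile, at B3LYP-D3(BJ)/def2-SVP, in electronic energy. With the second model, the barrier, counted from the separated molecules, rises by 1.3 kcal/mol on the way from the gas phase into the SMD (solvation model based on density) continuum model of acetonitrile, at B3LYP-D3(BJ)/def2-SVP, in electronic energy. The other solvent comes last. The barrier, counted from the separated molecules, moves by 0.9 kcal/mol on the way from the gas phase into a conductor-like polarizable continuum model of toluene, at B3LYP-D3(BJ)/def2-SVP, in electronic energy: the two values count as about the same. The barrier, counted from the separated molecules, rises by 1.3 kcal/mol on the way from the gas phase into the SMD (solvation model based on density) continuum model of toluene, at B3LYP-D3(BJ)/def2-SVP, in electronic energy.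

Where does the step lead once the ring is closed? The path ends with a -36.6 kcal/mol reaction energy between the minima at the two ends of the path, in electronic energy at B3LYP-D3(BJ)/def2-SVP in the gas phase. It also shows a -46.4 kcal/mol reaction energy between the minima at the two ends of the path, in electronic energy at ωB97M-V/def2-TZVP//B3LYP-D3(BJ)/def2-SVP in the gas phase.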